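`N#C[C@@H:4]1[CH:9]=[C:3](C(F)(F)F)[O:5]1`

A cyano group sits on C4 and a trifluoromethyl group on C3 in the reaction `N#C[C@@H:4]1[CH:9]=[C:3](C(F)(F)F)[O:5]1>>N#C/[CH:4]=[CH:9]/[C:3](C(F)(F)F)=[O:5]`. As drawn, from left to right, this step is a four-electron ring opening of a 2H-oxete. The reactant is a neutral four-membered ring of three carbons and one oxygen, with one double bond in the ring. C4 is the saturated ring carbon: it carries one hydrogen besides the cyano group, is drawn as a stereocentre, and is bonded to O5 and C9. C9 carries one hydrogen and is joined to C3 by the ring double bond. C3 bears no hydrogen, and O5 links it to C4. The product is an open chain, a trifluoromethyl ketone whose carbonyl carbon is attached to a carbon-carbon double bond with a cyano group at its far end. O5-C4 breaks. O5-C3 rises to a double bond, the carbonyl of the ketone. C9-C4 rises to a double bond, drawn with the cyano group and C3 on opposite sides of it. C3-C9 drops to a single bond. The stereocentre at C4 is gone in the product. One set of geometries, optimised at B3LYP-D3(BJ)/def2-SVP, serves both levels; the energies are electronic, in the gas phase; reaction energies are differences between the reactant and the product, each at its lowest located minimum. At B3LYP-D3(BJ)/def2-SVP this step's reaction energy is -33.2 kcal/mol; at B3LYP-D3(BJ)/def2-TZVP it is -33.7 kcal/mol, a shift of -0.5 kcal/mol. For this class (319 counted steps), the shift has its median at -0.9 kcal/mol; -1.8 kcal/mol to -0.1 kcal/mol holds eight of ten; among those counted, this step lies inside that span. For a further step of this class, take 0.9 kcal/mol off its reaction energy at B3LYP-D3(BJ)/def2-SVP to estimate the one at B3LYP-D3(BJ)/def2-TZVP, allowing 0.9 kcal/mol (how far the span above reaches from its median); the margin is on the shift between the two levels alone, not on how accurate either level is. This step by the rule: -33.2 kcal/mol less 0.9 kcal/mol comes to -34.1 kcal/mol, against -33.7 kcal/mol at B3LYP-D3(BJ)/def2-TZVP, 0.4 kcal/mol away, inside the margin.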